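The bonds to be made and broken stand in the drawn reaction, `C[BH-:3](C)[N+:9](C(F)(F)F)=[C:5](C)C>>C[B:3](C)[N:9](C(F)(F)F)[CH:5](C)C`. H3-C5 forms and B3-H3 breaks. What else can be read from the drawing? C5-N9 is double on the left and drops to a single bond on the right. B3 carries two methyl groups and H3, N9 carries the trifluoromethyl group, and C5 carries two methyl groups. The left side has a formal negative charge on B3 and a formal positive charge on N9; on the right both atoms are neutral.

As drawn, from left to right, this step is a hydride shift from boron to carbon in the Lewis adduct of a borane and an imine. The step starts from the Lewis adduct of the borane and the imine, and the B-N bond stays; the saddle point and the path are computed here for that adduct alone, in the gas phase.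

A careful reader now wants three things settled. How high is the saddle point between these two minima? How much energy separates the product from the reactant? And how far does each of those numbers differ from one level of theory to another? The saddle point and the minima on both sides were optimised at B3LYP-D3(BJ)/def2-SVP, and every other level here is a single point on those structures.

Unless the sentence names something else, read every energy as electronic energy at B3LYP-D3(BJ)/def2-SVP in the gas phase and every barrier as measured from the reactant at its lowest located minimum. Start with the level of the geometry itself. To carry H3 across from B3 to C5, the adduct has to pass a barrier that comes to 14.4 kcal/mol in electronic energy above the reactant at its lowest located minimum at B3LYP-D3(BJ)/def2-SVP in the gas phase. What lies beyond the saddle point? The whole step comes with a reaction energy of -41.1 kcal/mol in electronic energy between the reactant and the product, each at its lowest located minimum at B3LYP-D3(BJ)/def2-SVP in the gas phase.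

A sceptic asks for a second level before trusting the first. Take PBE0-D3(BJ)/def2-SVP on those same structures. What does it make of the saddle point? The calculation finds a barrier that comes to 13.7 kcal/mol in electronic energy above the reactant at its lowest located minimum at PBE0-D3(BJ)/def2-SVP//B3LYP-D3(BJ)/def2-SVP in the gas phase. For the whole step it arrives at a reaction energy of -42.2 kcal/mol in electronic energy between the reactant and the product, each at its lowest located minimum at PBE0-D3(BJ)/def2-SVP//B3LYP-D3(BJ)/def2-SVP in the gas phase. How large is the shift against the geometry's own level? In electronic energy in the gas phase, the change from B3LYP-D3(BJ)/def2-SVP to PBE0-D3(BJ)/def2-SVP//B3LYP-D3(BJ)/def2-SVP moves the barrier, counted from the reactant at its lowest located minimum, by 0.7 kcal/mol: the two values count as about the same.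

A third level, ωB97X-D/def2-SVP, takes up the same structures. Here the saddle point presents a barrier that comes to 14.8 kcal/mol in electronic energy above the reactant at its lowest located minimum at ωB97X-D/def2-SVP//B3LYP-D3(BJ)/def2-SVP in the gas phase. The whole step now carries a reaction energy of -43.9 kcal/mol in electronic energy between the reactant and the product, each at its lowest located minimum at ωB97X-D/def2-SVP//B3LYP-D3(BJ)/def2-SVP in the gas phase. One question remains open: what is the shift at this third level? In electronic energy in the gas phase, the change from B3LYP-D3(BJ)/def2-SVP to ωB97X-D/def2-SVP//B3LYP-D3(BJ)/def2-SVP moves the barrier, counted from the reactant at its lowest located minimum, by 0.4 kcal/mol: the two values count as about the same.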